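Begin with the rings: in case A, `C[C:1](C)([CH3:8])[C:4]([NH:3][c:2]1[c:5](nc(c(c1C(c1cc(cc(c1)C)C)=O)CC)C)[OH:9])=[O:6]`, a pyridine ring and a benzene ring are joined through a ketone carbonyl, and the pyridine ring also carries ethyl, methyl and hydroxy groups and the amide nitrogen N3. Case B, `C1(CCCC1)C(N1[C@H](CN(Cc2c([c:11]([NH:15][C:13]([c:12]3cnc(C)cc3)=[O:10])[cH:14]c(F)c2)C)CC1)C)=O`, holds a pyridine ring and a benzene ring joined through an amide; from the benzene ring a methylene link reaches a piperazine ring, whose acyl group ends in a cyclopentane ring. Behind both geometries and energies stands a neural network potential, OrbMol v2. What is the step in each? In each the step is a turn about the carbon-nitrogen bond of an N-aryl amide.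

You see the same parts at the axis: C4 carries O6, and N3 carries H3 and the ring carbon C2, just as C13 carries O10, and N15 carries H15 and the ring carbon C11. The neighbours differ. C4 bears a tert-butyl group through C1, whereas C13 bears the pyridine ring through C12. Beside C2 stands C5 with its hydroxy group, and the other ring neighbour of C2 holds the ketone; beside C11 stands C14 with its hydrogen, and the other ring neighbour of C11 holds a methyl group.

Now follow case A over its top. At the outset C2 of case A stands on the side of O6, and at the finish H3 does. At the top C2 and H3 of case A straddle the carbonyl plane and lean toward O6. The torsion angle O6-C4-N3-C2 of case A is about 0° at the outset, -73° at the top and about -175° at the finish. C4-N3 of case A reads 1.45 Å at the top, against 1.37 Å at the outset and 1.38 Å at the finish, and the total of the bond angles around N3 of case A moves from 360° through about 345° at the top to 360°. Find H3 on the amide nitrogen and O9 on C5 of the ring. The distance H3···O9 of case A goes from 3.4 Å at the outset to 2.3 Å at the top and to 3.2 Å at the finish. What else moves on the way? C2-N3 of case A turns as well on the way, and C4-C1 of case A turns as well on the way. At the outset the departure from flat about C2-N3 of case A is about 70°, at the top about 10°, at the finish about 85°. The torsion angle N3-C4-C1-C8 of case A reads -36° at the top, against about 5° at the outset and about 0° at the finish.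

Turn to case B. The side of O10 of case B is held by C11 at the outset and by H15 at the finish. At the top C11 and H15 of case B straddle the carbonyl plane and lean toward O10. The torsion angle O10-C13-N15-H15 of case B moves from about 170° through 71° at the top to about 0°. At the top C13-N15 of case B comes to 1.44 Å; it is 1.37 Å at the outset and 1.37 Å at the finish, and at the outset the sum of the three bond angles at N15 of case B is 360°, at the top about 340°, at the finish 357°. What moves beside the axis here? C12-C13 of case B turns as well on the way, and N15-C11 of case B turns as well on the way. C13-C12 of case B is 1.50 Å at the outset, 1.48 Å at the top and 1.50 Å at the finish. The departure from flat about N15-C11 of case B is about 15° at the outset, about 30° at the top and about 60° at the finish. The potential stands in for ωB97M-V with def2-TZVPD.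

Now for the energies. Barriers count from the starting minimum, in gas-phase electronic energy. The climb takes an 18.8 kcal/mol barrier for case A, and it takes a 13.2 kcal/mol barrier for case B. One starting conformer of each molecule was followed. The end of case A lies 8.0 kcal/mol above the start, which leaves a return barrier of case A of 10.8 kcal/mol. End minus start of case B is 0.4 kcal/mol, too little to call one the lower. Which top stands taller? Case A has the higher barrier, 5.6 kcal/mol above that of case B. Set that gap beside the drawings: a tert-butyl group on C4 and a hydroxy group on C5 in case A, a pyridine ring on C13 and a hydrogen on C14 in case B. The molecules differ in more than the groups next to the axis. Each figure here belongs to the path you have just followed. Each molecule has one located transition state here, and others may exist.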